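How far apart do the two sides of this step lie, and what can I carry over to a further step?

Let us take it slowly, and begin with what sits at the reacting atoms. In `COC(=O)[CH:5]=[N+:1]=[N-:7]` the diazo carbon C5 carries a methyl ester group and one hydrogen, and in `CC[CH:8]=[S:4]` the thiocarbonyl carbon C8 carries an ethyl group and one hydrogen. S4 and N7, the other two reacting atoms, carry no substituent. The whole step as drawn is `COC(=O)[CH:5]=[N+:1]=[N-:7].CC[CH:8]=[S:4]>>CC[C@H:8]1[N:7]=[N:1][C@H:5](C(=O)OC)[S:4]1`. As drawn, from left to right, this step is a 1,3-dipolar cycloaddition of a diazo compound to a thiocarbonyl group.

On the left stand two separate molecules. One is the diazo compound, with a chain of three atoms, C5, N1 and N7, drawn with a positive charge on N1 and a negative charge on N7. The other is the thiocarbonyl compound, with its double bond between C8 and S4. On the right stands a single molecule, `CC[C@H:8]1[N:7]=[N:1][C@H:5](C(=O)OC)[S:4]1`, with a ring of five atoms: S4, C5, N1, N7 and C8. Two bonds form: C5-S4 is a new bond from the diazo carbon to sulfur, and N7-C8 is a new bond from the end nitrogen to the thiocarbonyl carbon. C5-N1 drops to a single bond, and S4-C8 drops to a single bond. The formal charges on N1 and N7 are gone on the product side. C5 and C8 are both stereocentres in the product, and neither is one in the reactants.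

A reaction energy here is the product side's energy less the reactant side's, taken between the separate, relaxed molecules of the two sides; the class is one in which two molecules become one; a single level serves throughout, B3LYP-D3(BJ)/def2-SVP in the gas phase, for geometries and harmonic frequencies too. A correction of +3.7 kcal/mol leads from this step's reaction energy of -25.4 kcal/mol in electronic energy to -21.7 kcal/mol with zero-point energy. Zero-point energy is what vibrations hold even at absolute zero; two molecules end as one, so free motion has turned into further vibrations, and the product side holds more zero-point energy. Over all 22,029 computed steps in which two molecules become one, whatever their class, none larger than 28 non-hydrogen atoms, the corrections centre on a median of +4.5 kcal/mol, with four in five between +3.4 kcal/mol and +5.6 kcal/mol; so a step of no known class is estimated by its electronic reaction energy plus 4.5 kcal/mol, with 1.1 kcal/mol as the margin. That count is mostly of cycloadditions, though, and a whole class of any kind can lie outside its margin. Set apart as this class, 71 counted steps show a median correction of +4.0 kcal/mol, with +3.4 kcal/mol to +4.7 kcal/mol for four in five; the step told here stands inside that range. To estimate the reaction energy with zero-point energy of a further step of this class, add 4.0 kcal/mol to its electronic reaction energy and allow 0.7 kcal/mol, that range's farthest reach from its median; the two margins come from how far the corrections scatter; the error of the level itself is in neither. Worked on this step, the rule by the count of molecules gives -20.9 kcal/mol; computed: -21.7 kcal/mol; 0.8 kcal/mol apart, inside the count's margin of 1.1 kcal/mol. The class's rule yields -25.4 kcal/mol plus 4.0 kcal/mol, that is -21.4 kcal/mol, and leaves 0.3 kcal/mol to the computed -21.7 kcal/mol: inside the class's margin of 0.7 kcal/mol; here the class's rule comes nearer.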